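`C[N+:8](=[CH2:4])[CH2-:9].CO/[CH:2]=[CH:5]/C`

The ring in which the bonds change has five atoms: C4, N8 and C9 from the ylide, C2 and C5 from the alkene. The reaction as drawn is `C[N+:8](=[CH2:4])[CH2-:9].CO/[CH:2]=[CH:5]/C>>CO[C@@H:2]1[CH2:9][N:8](C)[CH2:4][C@H:5]1C`. As drawn, from left to right, this step is a 1,3-dipolar cycloaddition of an azomethine ylide to an alkene.

On the left, N8 carries a methyl group and a formal positive charge. It is joined by a double bond to C4, a methylene end, and by a single bond to C9, a second methylene end that bears a formal negative charge. In the alkene, C2 carries a methoxy group and is doubly bonded to C5, which carries a methyl group; the two groups are drawn trans to each other. On the right, the same five atoms make up a saturated ring without formal charges, with the methoxy group on C2, a methyl group on C5 and a methyl group on N8. C2 and C5 are stereocentres as drawn. No atom leaves either molecule: everything on the left reappears in the one product.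

Reading the two sides against each other, two bonds form, C4-C5 and C9-C2. Each joins a methylene end of the ylide to a carbon of the alkene: C4 meets the methyl-bearing C5, and C9 meets the methoxy-bearing C2. C4-N8 drops to a single bond, and C5-C2 drops to a single bond. The bond between N8 and C9 is drawn single on both sides. The transition state of this path has the endo shape, with the methyl group as the reference group.

From here on, the level is B3LYP-D3(BJ)/def2-SVP in the gas phase, the energies are given in electronic energy and a barrier is counted from the complex of the two partners, unless something else is named. By bond order is meant the Wiberg bond order in the IAO basis.

The atoms to look at are C4 and C5, and C9 and C2. 2% of the way along the stretch of the path in which the bonds change, the electronic energy at B3LYP-D3(BJ)/def2-SVP in the gas phase lies 1.9 kcal/mol above the complex of the two partners; C4-C5 measures 2.72 Å (bond order 0.09), C9-C2 measures 2.80 Å (0.08).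

Where on the path does the transition state lie? The transition state lies at 29% of the stretch of the path in which the bonds change.

How high is that point? The calculation finds a barrier of 4.6 kcal/mol at B3LYP-D3(BJ)/def2-SVP in the gas phase, in electronic energy, above the complex of the two partners. Beside it stands a barrier of 6.7 kcal/mol at ωB97M-V/def2-TZVP//B3LYP-D3(BJ)/def2-SVP in the gas phase, in electronic energy, above the complex of the two partners.

How far have the bond changes come at that point? Judged by how far the bond changes have come at the transition state, 25% on average (under 40% early, over 60% late), the transition state is early; the per cent of the stretch says where it lies on the way, which is another measure.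

The same pairs of atoms, C4 with C5 and C9 with C2, are the ones to read again. 52% of the way along the stretch of the path in which the bonds change, the electronic energy at B3LYP-D3(BJ)/def2-SVP in the gas phase lies 2.6 kcal/mol below the complex of the two partners; C4-C5 measures 2.06 Å (bond order 0.62), C9-C2 measures 2.30 Å (0.53).

The path goes on beyond the point at 52% of that stretch: the energy there is still 58.7 kcal/mol above the minimum at the product end of the path. The calculation gives a reaction energy of -61.3 kcal/mol at B3LYP-D3(BJ)/def2-SVP in the gas phase, in electronic energy, between the minima at the two ends of the path.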